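How high is the barrier when this amine meets the allyl bromide, and what does the transition state look like?

Let us begin with what the forecaster could see, and what not. It saw the structures, the bonds that change, the level and the medium, and it saw no number of the calculation. The step as drawn is `N1CC([N:1](C2CCCC2)Cc2ccc3c(cccc3)c2)C1.[CH2:3](C=C)[Br:9]>>C=C[CH2:3][N@+:1](Cc1ccc2ccccc2c1)(C1CCCC1)C1CNC1.[Br-:9]`. As drawn, the step is an SN2 attack on an alkyl halide by a tertiary amine.

Read the structures with me. The tertiary nitrogen of the substrate carries a naphthylmethyl arm, a cyclopentyl ring and a four-membered ring that holds a second nitrogen. That tertiary nitrogen is N1. In the allyl bromide, C3 is the carbon that bears Br9, and a vinyl group stands next to it. Between the two sides, N1-C3 forms and C3-Br9 breaks. The product side shows a positively charged N1 and a bromide ion.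

Now the forecaster's reasoning. The forecaster reasoned that N1 would attack C3 from the back and that bromide would leave. It reasoned that only the attraction within the pair would ease the separation of charge. It expected a strongly polarised transition state, with C3-Br9 well stretched before N1-C3 had formed. It expected the vinyl group and the good leaving group to lower the barrier. It expected the cyclopentyl and naphthylmethyl groups on N1 to hinder the approach and to raise the barrier. The same hindrance should keep N1-C3 longer than for a compact amine. The forecaster judged that help and hindrance would roughly cancel. The forecaster concluded with a figure for the barrier and a length for each changing bond.

Now to the calculation: gas-phase free energy (Grimme's treatment of low modes, 298 K, 1 atm) is meant, counted from the two partners' complex, if nothing else is said. The source of both energies and geometries is the neural network potential OrbMol v2.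

The step comes out with a barrier of 33.1 kcal/mol. The blind guess of 21.0 kcal/mol for the barrier turned out 12.1 kcal/mol too low. The path was traced from one starting conformer.

Next, the bonds themselves. Charges and Wiberg bond orders are from GFN2-xTB. With that meaning, the saddle point carries a bond order of 0.35 for N1-C3 at the saddle point and a bond order of 0.44 for C3-Br9. Its geometry has N1-C3-Br9 at 160° in the transition state.

Now the lengths, one bond at a time. For the breaking bond, the reactant has C3-Br9 of length 1.96 Å at the reactant end of the path and the saddle point has C3-Br9 at 2.58 Å in the transition state. The guess of 2.50 Å for C3-Br9 ended up 0.08 Å too short.

For the forming bond, the product has N1-C3 at 1.52 Å at the product end and the saddle point has N1-C3 at 2.01 Å at the transition state. The forecast of 2.10 Å for N1-C3 turned out 0.09 Å too long. The potential was trained to match ωB97M-V/def2-TZVPD.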